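`N#C[C:8]1=[C:3](c2cc(F)cc(F)c2)[C@@H:6]2O[C@H:9]1[CH:1]=[CH:5]2`

Let us start with the bonds. Two bonds have to break here, C6-C3 and C9-C8, and no new bond forms between atoms that begin apart. The remaining changes lie along the ring. C6-C5 and C1-C9 gain double-bond character, C5-C1 drops to a single bond, and C8-C3, drawn double in the reactant, is a triple bond in the product.

We can write the whole step for one member, the 3,5-difluorophenyl member: `N#C[C:8]1=[C:3](c2cc(F)cc(F)c2)[C@@H:6]2O[C@H:9]1[CH:1]=[CH:5]2>>N#C[C:8]#[C:3]c1cc(F)cc(F)c1.o1[cH:6][cH:5][cH:1][cH:9]1`. The reactant is a bicycle, a six-membered carbocycle bridged by one oxygen atom. That oxygen links C6 and C9, and it ends up in the five-membered ring of `c1ccoc1`. The other product is the alkyne `N#CC#Cc1cc(F)cc(F)c1`.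

What differs from member to member? C8 bears a cyano group in all five, and the variation sits on C3, one end of the breaking bond C6-C3. We can sort the rings on C3 as drawn. The 4-nitrophenyl member `N#C[C:8]1=[C:3](c2ccc([N+](=O)[O-])cc2)[C@@H:6]2[CH:5]=[CH:1][C@H:9]1O2`, the 4-cyanophenyl member `N#C[C:8]1=[C:3](c2ccc(C#N)cc2)[C@@H:6]2[CH:5]=[CH:1][C@H:9]1O2` and the 4-bromophenyl member `N#C[C:8]1=[C:3](c2ccc(Br)cc2)[C@H:6]2[CH:5]=[CH:1][C@@H:9]1O2` each carry one group, opposite the ring carbon attached to C3. The other two carry fluorine only: two fluorines in the 3,5-difluorophenyl member `N#C[C:8]1=[C:3](c2cc(F)cc(F)c2)[C@H:6]2[CH:5]=[CH:1][C@@H:9]1O2` and five in the pentafluorophenyl member `N#C[C:8]1=[C:3](c2c(F)c(F)c(F)c(F)c2F)[C@H:6]2[CH:5]=[CH:1][C@@H:9]1O2`, where two of the five stand next to the ring carbon attached to C3.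

So, how high is the barrier, and how much does it vary across these rings? Let us fix our terms: what follows is electronic energy at ωB97M-V/def2-TZVP on geometries from B3LYP-D3(BJ)/def2-SVP in the gas phase wherever nothing else is named, with each barrier counted from the reactant at its lowest located minimum. Starting with the 3,5-difluorophenyl member, the calculation gives a 39.8 kcal/mol barrier in electronic energy above the reactant at its lowest located minimum at ωB97M-V/def2-TZVP//B3LYP-D3(BJ)/def2-SVP in the gas phase for the 3,5-difluorophenyl member. Two of the others we set side by side: the barrier in electronic energy above the reactant at its lowest located minimum at ωB97M-V/def2-TZVP//B3LYP-D3(BJ)/def2-SVP in the gas phase for the pentafluorophenyl member, 38.8 kcal/mol, is lower than that for the 4-nitrophenyl member, 40.0 kcal/mol. The remaining pair goes beneath them: the barrier in electronic energy above the reactant at its lowest located minimum at ωB97M-V/def2-TZVP//B3LYP-D3(BJ)/def2-SVP in the gas phase for the 4-cyanophenyl member, 39.6 kcal/mol, and that for the 4-bromophenyl member, 39.8 kcal/mol, are about the same. Across the five members we have a range of 1.2 kcal/mol between the lowest and the highest value of the barrier in electronic energy above the reactant at its lowest located minimum at ωB97M-V/def2-TZVP//B3LYP-D3(BJ)/def2-SVP in the gas phase in the series.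

What does the whole step cost, from reactant to separate products? On the board goes a reaction energy of 19.4 kcal/mol in electronic energy between the separate, relaxed molecules of the two sides at ωB97M-V/def2-TZVP//B3LYP-D3(BJ)/def2-SVP in the gas phase for the pentafluorophenyl member. Beside it we write a reaction energy of 17.8 kcal/mol in electronic energy between the separate, relaxed molecules of the two sides at ωB97M-V/def2-TZVP//B3LYP-D3(BJ)/def2-SVP in the gas phase for the 4-bromophenyl member. The remaining three are a reaction energy of 18.5 kcal/mol in electronic energy between the separate, relaxed molecules of the two sides at ωB97M-V/def2-TZVP//B3LYP-D3(BJ)/def2-SVP in the gas phase for the 4-nitrophenyl member, a reaction energy of 18.5 kcal/mol in electronic energy between the separate, relaxed molecules of the two sides at ωB97M-V/def2-TZVP//B3LYP-D3(BJ)/def2-SVP in the gas phase for the 3,5-difluorophenyl member and a reaction energy of 18.4 kcal/mol in electronic energy between the separate, relaxed molecules of the two sides at ωB97M-V/def2-TZVP//B3LYP-D3(BJ)/def2-SVP in the gas phase for the 4-cyanophenyl member.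

Now a question of geometry: how long is C9-C8, the breaking bond at the cyano end, at the saddle point? In rising order of the length of C9-C8 at the transition state: the 4-nitrophenyl member, 2.22 Å, and the pentafluorophenyl member, 2.22 Å, about the same; the 4-bromophenyl member, 2.26 Å, and the 3,5-difluorophenyl member, 2.27 Å, and the 4-cyanophenyl member, 2.27 Å, about the same.

How evenly do the two breaking bonds change? Charges are IAO charges and bond orders are Wiberg bond orders in the IAO basis, at B3LYP-D3(BJ)/def2-SVP. The pentafluorophenyl member has a synchronicity of 0.94 at the transition state of the pentafluorophenyl member, and the 4-nitrophenyl member has a synchronicity of 0.93 at the transition state of the 4-nitrophenyl member. For the remaining three we note a synchronicity of 0.90 at the transition state of the 4-bromophenyl member, a synchronicity of 0.89 at the transition state of the 3,5-difluorophenyl member and a synchronicity of 0.89 at the transition state of the 4-cyanophenyl member.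

And how far have those bonds come? Here on average the two breaking bonds stand at 61% of their change in bond order at the transition state of the pentafluorophenyl member. Next to that we put the 4-nitrophenyl case, where on average the two breaking bonds stand at 60% of their change in bond order at the transition state of the 4-nitrophenyl member.

Where, then, does each saddle point stand along the path? The transition state of the 4-nitrophenyl member is central. For the two fluorine-bearing rings, the transition state of the 3,5-difluorophenyl member is late, and the transition state of the pentafluorophenyl member is late. Of the rings with one group, the transition state of the 4-cyanophenyl member is late, and the transition state of the 4-bromophenyl member is late.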